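The question is which bonds the step `C/[CH:9]=[CH:4]/[CH:8]=[CH:5]/CO.FC(F)(F)[CH:7]=[O:6]>>C[C@H:9]1[CH:4]=[CH:8][C@@H:5](CO)[C@@H:7](C(F)(F)F)[O:6]1` makes and breaks, and what sits at its reacting atoms.

The step drawn here, read from left to right, is a hetero-Diels-Alder reaction of a diene with a heterodienophile.

C5-C7 forms and C9-O6 forms, and these two are the new bonds of the product side. C4-C9 drops to a single bond, C5-C8 drops to a single bond, C7-O6 drops to a single bond, and C8-C4 rises to a double bond. The left side holds two molecules. One is a hexadienol, an open chain of six carbons whose diene unit runs from C9 through C4 and C8 to C5; C9 carries a methyl group and one hydrogen, and C5 carries a hydroxymethyl group and one hydrogen. The other is trifluoroacetaldehyde, whose carbonyl carbon C7 carries the trifluoromethyl group and one hydrogen, and whose carbonyl oxygen is O6. The right side holds one molecule, a six-membered ring of five carbons and one oxygen, with the ring atoms in the order O6, C9, C4, C8, C5, C7. In this ring C9, C5 and C7 are stereocentres, each drawn with a defined configuration.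

All energies are electronic energies in the gas phase; a reaction energy is the difference between the separate, relaxed molecules of the two sides; one set of geometries, optimised at B3LYP-D3(BJ)/def2-SVP, serves both levels.

This step's reaction energy is -28.1 kcal/mol at B3LYP/def2-SVP and -37.4 kcal/mol at B3LYP-D3(BJ)/def2-SVP, a shift of -9.3 kcal/mol.

For this class (648 counted steps), the median shift is -6.7 kcal/mol and eight of ten fall between -8.3 kcal/mol and -5.1 kcal/mol; this step, one of those counted, lies under that span.

On a further step of the class, the reaction energy at B3LYP-D3(BJ)/def2-SVP is estimated as the one at B3LYP/def2-SVP less 6.7 kcal/mol; 1.6 kcal/mol is the margin (how far that span reaches from its median); the margin is on the shift between the two levels alone, not on how accurate either level is.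

This step by the rule: -28.1 kcal/mol less 6.7 kcal/mol comes to -34.8 kcal/mol; the calculation at B3LYP-D3(BJ)/def2-SVP has -37.4 kcal/mol, a gap of 2.6 kcal/mol, outside the margin.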